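`CC[N+:5](=[CH2:1])[O-:3].CO[C:7]#[CH:2]`

Two bonds have to be made, C1-C2 and O3-C7, and no bond is drawn as broken outright in the reaction `CC[N+:5](=[CH2:1])[O-:3].CO[C:7]#[CH:2]>>CC[N:5]1[CH2:1][CH:2]=[C:7](OC)[O:3]1`. As drawn, from left to right, this step is a 1,3-dipolar cycloaddition of a nitrone to an alkyne. The nitrone `CC[N+:5](=[CH2:1])[O-:3]` holds a chain of three heavy atoms, C1, N5 and O3. C1 is a methylene end with two hydrogens, joined to N5 by a double bond. N5 carries the positive formal charge and an ethyl group, and a single bond links it to O3, which carries the negative formal charge. C1 and O3 are the two ends of this chain, with N5 between them. The alkyne `CO[C:7]#[CH:2]` is terminal: C2 bears one hydrogen, C7 bears a methoxy group through its oxygen, and a triple bond joins C2 and C7. The two alkyne carbons are therefore unlike, and the reaction as drawn has a definite orientation: the methylene end C1 is joined to the hydrogen-bearing C2, and the negatively charged oxygen O3 to the methoxy-bearing C7. C1-C2 forms, and O3-C7 forms. C1-N5 drops to a single bond. C2-C7 drops to a double bond. N5-O3 is drawn as a single bond on both sides of the arrow. The ethyl and methoxy groups take part in none of these changes, and every hydrogen stays on its carbon. The product `CC[N:5]1[CH2:1][CH:2]=[C:7](OC)[O:3]1` holds a new ring of five atoms, closed by the two new bonds, with one carbon-carbon double bond in it. C1 now bears two ring bonds and two hydrogens, C2 one hydrogen, and C7 the methoxy group and the ring oxygen O3, while N5 keeps its ethyl group and neither N5 nor O3 carries a formal charge. B3LYP-D3(BJ)/def2-SVP for energies, geometries and harmonic frequencies alike, ideal gases at 298.15 K and 1 atm each; in this class two molecules meet at the saddle point, and barriers count from the separated molecules. From electronic to Gibbs free energy a barrier adds three changes: zero-point energy, thermal enthalpy, and entropy times minus the temperature. A correction of +13.4 kcal/mol leads from 5.9 kcal/mol in electronic energy to 19.3 kcal/mol in free energy. Two molecules become one unit at the saddle point, so free motion turns into vibration: the entropy term alone comes to +12.7 kcal/mol. 201 reactions of the class are counted: their median correction is +13.1 kcal/mol, and four of five run from +12.0 kcal/mol to +14.2 kcal/mol; here it lies inside that range. Among these reactions a correction of +13.1 kcal/mol brought the electronic barrier to the one in free energy, within a margin of 1.1 kcal/mol, in at least four cases in five. This reaction's own sum, 19.0 kcal/mol, misses the computed 19.3 kcal/mol by 0.3 kcal/mol: inside the margin.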